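In `[CH:8]#[N+:9][NH-:1].CO/[CH:2]=[CH:7]/C>>CO[C@@H:2]1[CH:8]=[N:9][NH:1][C@H:7]1C` the bonds to be made are C8-C2 and N1-C7, and no bond is broken outright. The step drawn here, read from left to right, is a 1,3-dipolar cycloaddition of a nitrile imine to an alkene.

What does each molecule bring to those bonds? One molecule, `[CH:8]#[N+:9][NH-:1]`, is a chain of three heavy atoms: C8, N9 and N1. C8 carries one hydrogen and a triple bond to N9. N9 carries a formal positive charge. N1, joined to N9 by a single bond, carries one hydrogen and a formal negative charge. The two ends of this chain, C8 and N1, are the atoms that take up the new bonds.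

What stands at the alkene? The other molecule, `CO/[CH:2]=[CH:7]/C`, has a double bond between C2 and C7, drawn as the trans isomer. C2 carries a methoxy group and one hydrogen; C7 carries a methyl group and one hydrogen.

Which end meets which? As drawn, C8 is bonded to C2, the carbon with the methoxy group, and N1 is bonded to C7, the carbon with the methyl group.

What becomes of the multiple bonds already there? C8-N9 drops to a double bond, and C2-C7 drops to a single bond.

What is new in the product? `CO[C@@H:2]1[CH:8]=[N:9][NH:1][C@H:7]1C` is a ring of five atoms with no formal charges, closed through C8-C2 and N1-C7. C2 now bears the methoxy group, a hydrogen and two ring bonds, and C7 bears the methyl group, a hydrogen and two ring bonds; both are drawn as defined stereocentres.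

On geometries from B3LYP-D3(BJ)/def2-SVP throughout: electronic energies in the gas phase, with barriers from the separated molecules. This step's barrier is 9.5 kcal/mol at B3LYP-D3(BJ)/def2-SVP and 11.4 kcal/mol at B3LYP-D3(BJ)/def2-TZVP: it moves by +1.9 kcal/mol. Its class, 173 steps computed alike, has a median of +2.6 kcal/mol for that change, with eight of ten from +2.1 kcal/mol to +3.9 kcal/mol: this step lies under the lower end of that span. In eight of ten or more of these steps the class's median, added to the barrier at B3LYP-D3(BJ)/def2-SVP, gave the barrier at B3LYP-D3(BJ)/def2-TZVP to within 1.3 kcal/mol: on a next step of the class computed alike allow for that much. On this step itself 9.5 kcal/mol with the median added gives 12.1 kcal/mol, 0.7 kcal/mol from the 11.4 kcal/mol at B3LYP-D3(BJ)/def2-TZVP: within that allowance; the allowance is the longer of the span's two sides, so a step beyond the span's nearer end can still lie within the allowance; taken as it is, the barrier at B3LYP-D3(BJ)/def2-SVP misses that at B3LYP-D3(BJ)/def2-TZVP by 1.9 kcal/mol; this step is one of the 173 steps counted.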